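`C[C:4]#[N+:2][O-:7].C[C:5](C)=[N:3]C1CC1`

Right, let us put the structures on the board. A methyl group sits on C4, two methyl groups sit on C5, and a cyclopropyl group sits on N3: `C[C:4]#[N+:2][O-:7].C[C:5](C)=[N:3]C1CC1>>C[C:4]1=[N:2][O:7][C:5](C)(C)[N:3]1C1CC1`. On the left, C4 is joined to N2, and N2 carries O7; N2 bears the formal positive charge and O7 the formal negative one. The other molecule has a double bond between C5 and N3. On the right we see a ring of five atoms, in which C4-N3 and O7-C5 are the new bonds and N3-C5 drops to a single bond. C4-N2 is drawn triple on the left and double on the right. As drawn, from left to right, this step is a 1,3-dipolar cycloaddition of a nitrile oxide to an imine.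

The saddle point and the minima on both sides are optimised at B3LYP-D3(BJ)/def2-SVP. At the saddle point the reacting atoms form a ring of five atoms. Every other level on our board is a single point on those geometries. How high is the barrier at the geometry's own level, what separates the two sides, and how far do these numbers differ from level to level? The level is B3LYP-D3(BJ)/def2-SVP in the gas phase, the energies are given in electronic energy and a barrier is counted from the separated molecules, unless something else is named. The calculation gives a 7.6 kcal/mol barrier at B3LYP-D3(BJ)/def2-SVP in the gas phase, in electronic energy, above the separated molecules. For the step as a whole we write down a reaction energy of -41.4 kcal/mol at B3LYP-D3(BJ)/def2-SVP in the gas phase, in electronic energy, between the separate, relaxed molecules of the two sides.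

We begin with the level that keeps the functional of the geometry and takes another basis set. There we find a 6.6 kcal/mol barrier at B3LYP-D3(BJ)/6-31G(d)//B3LYP-D3(BJ)/def2-SVP in the gas phase, in electronic energy, above the separated molecules. Beside it stands a reaction energy of -43.4 kcal/mol at B3LYP-D3(BJ)/6-31G(d)//B3LYP-D3(BJ)/def2-SVP in the gas phase, in electronic energy, between the separate, relaxed molecules of the two sides. Going from B3LYP-D3(BJ)/def2-SVP to B3LYP-D3(BJ)/6-31G(d)//B3LYP-D3(BJ)/def2-SVP, in electronic energy in the gas phase, moves the barrier, counted from the separated molecules, by 1.0 kcal/mol: the two values count as about the same.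

Now we keep the basis set of the geometry and take another functional. The first such single point yields an 8.4 kcal/mol barrier at PBE0-D3(BJ)/def2-SVP//B3LYP-D3(BJ)/def2-SVP in the gas phase, in electronic energy, above the separated molecules. Its counterpart for the whole step is a reaction energy of -47.2 kcal/mol at PBE0-D3(BJ)/def2-SVP//B3LYP-D3(BJ)/def2-SVP in the gas phase, in electronic energy, between the separate, relaxed molecules of the two sides. Going from B3LYP-D3(BJ)/def2-SVP to PBE0-D3(BJ)/def2-SVP//B3LYP-D3(BJ)/def2-SVP, in electronic energy in the gas phase, moves the barrier, counted from the separated molecules, by 0.8 kcal/mol: the two values count as about the same.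

The second such single point yields a 10.4 kcal/mol barrier at ωB97X-D/def2-SVP//B3LYP-D3(BJ)/def2-SVP in the gas phase, in electronic energy, above the separated molecules. Next to it we note a reaction energy of -48.2 kcal/mol at ωB97X-D/def2-SVP//B3LYP-D3(BJ)/def2-SVP in the gas phase, in electronic energy, between the separate, relaxed molecules of the two sides. Going from B3LYP-D3(BJ)/def2-SVP to ωB97X-D/def2-SVP//B3LYP-D3(BJ)/def2-SVP, in electronic energy in the gas phase, raises the barrier, counted from the separated molecules, by 2.8 kcal/mol.

One level remains on our list, with its own functional and its own basis set. Here the calculation has an 11.1 kcal/mol barrier at M06-2X/6-311+G(d,p)//B3LYP-D3(BJ)/def2-SVP in the gas phase, in electronic energy, above the separated molecules. For the two sides we write a reaction energy of -46.6 kcal/mol at M06-2X/6-311+G(d,p)//B3LYP-D3(BJ)/def2-SVP in the gas phase, in electronic energy, between the separate, relaxed molecules of the two sides. Going from B3LYP-D3(BJ)/def2-SVP to M06-2X/6-311+G(d,p)//B3LYP-D3(BJ)/def2-SVP, in electronic energy in the gas phase, raises the barrier, counted from the separated molecules, by 3.5 kcal/mol.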